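`[CH:1]#[N+:5][O-:2].COC[C:3](C(F)F)=[O:4]`

The ring of five atoms in which the bonds change runs C1, N5, O2, C3, O4. A sceptic starts with the drawing and trusts nothing else yet: `[CH:1]#[N+:5][O-:2].COC[C:3](C(F)F)=[O:4]>>COC[C@@:3]1(C(F)F)[O:2][N:5]=[CH:1][O:4]1`. As drawn, from left to right, this step is a 1,3-dipolar cycloaddition of a nitrile oxide to a carbonyl group. Check the left-hand partner atom by atom. C1 carries one hydrogen and a triple bond to N5; N5 bears the positive formal charge and O2 the negative one. Now the right-hand partner. C3 is a carbonyl carbon, double-bonded to O4, and it bears a difluoromethyl group and a methoxymethyl group. Two bonds form, C1-O4 and O2-C3, and they close a ring in which C3 stands between O2 and O4, with N5 and C1 completing the other side. O4-C3 drops to a single bond. C1-N5 is drawn triple on the left and double on the right. The formal charges are gone from the right-hand side of the drawing, and C3 there carries four different groups: O2, O4 and the two groups named above.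

All of that is bookkeeping from the drawing. The energies and bond orders are what need scrutiny, and any figure needs its terms stated. What follows is electronic energy at B3LYP-D3(BJ)/def2-SVP in the gas phase wherever nothing else is named, with each barrier counted from the complex of the two partners. By bond order is meant the Wiberg bond order in the IAO basis, by charge the IAO charge.

Start with the atoms that have to meet: how far apart do C1 and O4 stand, and O2 and C3, near the reactant end? At 3% of the stretch of the path in which the bonds change the electronic energy at B3LYP-D3(BJ)/def2-SVP in the gas phase is 6.8 kcal/mol above the complex of the two partners, with C1-O4 at 2.45 Å (bond order 0.04), O2-C3 at 2.36 Å (0.09).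

Next, the saddle point. Where on the path does it stand? The transition state lies at 41% of the stretch of the path in which the bonds change. How high does it stand, at the level of the geometry and at a second level? The climb comes out as a 15.5 kcal/mol barrier in electronic energy above the complex of the two partners at B3LYP-D3(BJ)/def2-SVP in the gas phase, with a 16.4 kcal/mol barrier in electronic energy above the complex of the two partners at ωB97M-V/def2-TZVP//B3LYP-D3(BJ)/def2-SVP in the gas phase beside it.

A barrier is one number; C1-O4 and O2-C3 are two bonds. How much of their change in bond order have they made at that point? The two forming bonds have made 30% of their change in bond order at the transition state, on average: by that measure (under 40% early, over 60% late) it is early; where it lies on the way, in per cent of the stretch, is another measure. Along the path the bonds change in one stage.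

Now test C1-O4 and O2-C3 on the far side of the saddle point: what are their lengths and bond orders near the close of the stretch? At 97% of the stretch of the path in which the bonds change the electronic energy at B3LYP-D3(BJ)/def2-SVP in the gas phase is 24.3 kcal/mol below the complex of the two partners, with C1-O4 at 1.39 Å (bond order 1.01), O2-C3 at 1.55 Å (0.86). Yet at 97% of that stretch the path is not yet at its end: the energy there lies 5.5 kcal/mol above the minimum at the product end of the path. The calculation finds a reaction energy in electronic energy between the minima at the two ends of the path at B3LYP-D3(BJ)/def2-SVP in the gas phase that comes to -29.8 kcal/mol.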